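I take the step as drawn: `C[N+:8](=[CH2:1])[N-:2]C(=O)C(F)(F)F.C1COC([C:9]#[CH:3])O1>>C[N:8]1[CH2:1][CH:3]=[C:9](C2OCCO2)[N:2]1C(=O)C(F)(F)F`.

To the forecaster, the first thing to see was the trifluoroacetyl group on N2. It reasoned that this group would pull the anionic charge of that nitrogen into its carbonyl. The forecaster concluded that N2 would be a weak nucleophile and a reluctant bond former.

I pause to pin down what is on the page. As drawn, from left to right, this step is a 1,3-dipolar cycloaddition of an azomethine imine to an alkyne. Partner A is `[CH2:1]=[N+:8](C)[N-:2]C(=O)C(F)(F)F`, which bears C1, N2 and N8, and partner B is `[CH:3]#[C:9]C1OCCO1`, which bears C3 and C9. C1-C3 and N2-C9 are the new bonds, C1-N8 drops to a single bond, and C3-C9 drops from a triple to a double bond. The product has a five-membered ring.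

Now I go on with the forecaster's line, one end at a time. It reasoned that C1, next to the positive nitrogen, would be the electrophilic terminus. The forecaster expected the terminal carbon C3 to carry the larger share of the occupied orbital and to be the more exposed end. It judged that the acetal would leave C9 slightly electron-poor and suited to receive the nitrogen late. The forecaster thought that C1-C3 should be clearly the more advanced bond, and that N2-C9 should trail it. Neither bond was thought to be close to its final length. From that the forecaster concluded that the transition state would be central.

The barrier comes next in that line of thought. The forecaster argued that the orbital gap would be no small one, since the dipole should be tempered and the alkyne unactivated. It assumed that a preorganized dipole should help on the other side. It guessed one figure for the climb from the complex.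

That is the forecast. I open the calculation now and take one thing at a time. The energy comes before the geometry, and I fix its terms at once: what follows is free energy (low modes after Grimme, 1 atm) at ωB97M-V/def2-TZVP on geometries from B3LYP-D3(BJ)/def2-SVP in the gas phase, with each barrier counted from the complex of the two partners, wherever nothing else is named. The climb from the complex appears as a barrier that comes to 20.0 kcal/mol above the complex of the two partners, in free energy (low modes after Grimme, 1 atm) at ωB97M-V/def2-TZVP//B3LYP-D3(BJ)/def2-SVP in the gas phase. The blind forecast of 20.0 kcal/mol for the barrier in free energy (low modes after Grimme, 1 atm) above the complex of the two partners at ωB97M-V/def2-TZVP//B3LYP-D3(BJ)/def2-SVP in the gas phase proved exactly right, which counts as a hit.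

Where does the path end? The calculation places the product at a -42.9 kcal/mol reaction energy between the minima at the two ends of the path, in free energy (low modes after Grimme, 1 atm) at ωB97M-V/def2-TZVP//B3LYP-D3(BJ)/def2-SVP in the gas phase. Does anything sit between the complex and the product? The path has a single stage. The saddle point carries a single imaginary frequency of 380i cm-1. C1-C3 makes up 79% of the stretching of the two forming bonds in the imaginary mode, and N2-C9 makes up 21% of the stretching of the two forming bonds in the imaginary mode.

Now I measure the saddle point, starting at the methylene carbon. The optimised structure has a C1-C3 distance of 2.11 Å at the transition state. The forecast of 2.20 Å for C1-C3 proved 0.09 Å too long, which counts as a hit. I move to the nitrogen end, where the structure has an N2-C9 distance of 2.46 Å. The forecast of 2.45 Å for N2-C9 proved 0.01 Å too short, which counts as a hit. For scale I need the finished ring, and the product end of the path carries a C1-C3 distance of 1.51 Å at the product end of the path and an N2-C9 distance of 1.43 Å.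

Lengths alone leave one question open: how far have the bonds come? Charges are IAO charges and bond orders are Wiberg bond orders in the IAO basis, at B3LYP-D3(BJ)/def2-SVP. The saddle point shows a bond order of 0.38 for C1-C3 at the transition state and a bond order of 0.19 for N2-C9. The old bonds of the two partners stand at a bond order of 1.39 for C1-N8 and a bond order of 2.51 for C3-C9. For the charge on the whole partners I find a net charge of -0.01 e on partner A at the transition state and a net charge of 0.01 e on partner B at the transition state. C1-C3 has covered 37% of the way to its product bond order at the transition state, and N2-C9 has covered 18% of the way to its product bond order. On average the two forming bonds stand at 27% of their change in bond order. The balance of the two bonds comes out as a synchronicity of 0.65 at the transition state. The blind forecast that the transition state would be central does not hold: the transition state is early.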